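Question: in the step `CC(=O)[C:7]#[N+:2][O-:5].C1C[C:9](=[O:1])C1>>CC(=O)[C:7]1=[N:2][O:5][C:9]2(CCC2)[O:1]1`, where partner A is `CC(=O)[C:7]#[N+:2][O-:5]`, which bears N2, O5 and C7, and partner B is `[O:1]=[C:9]1CCC1`, which bears O1 and C9, which bonds change, how far have they come at the transition state, and how high is the barrier?

Answer: start with the frontier orbitals. Partner A has the HOMO of partner A at -7.6 eV at B3LYP-D3(BJ)/def2-SVP and the LUMO of partner A at -2.3 eV at B3LYP-D3(BJ)/def2-SVP. Partner B has the HOMO of partner B at -6.8 eV at B3LYP-D3(BJ)/def2-SVP and the LUMO of partner B at -0.8 eV at B3LYP-D3(BJ)/def2-SVP. Which pairing of a filled orbital with an empty one lies closer? The gap from the HOMO of partner A to the LUMO of partner B at B3LYP-D3(BJ)/def2-SVP, 6.9 eV, is larger than the gap from the HOMO of partner B to the LUMO of partner A at B3LYP-D3(BJ)/def2-SVP, 4.5 eV.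

As drawn, from left to right, this step is a 1,3-dipolar cycloaddition of a nitrile oxide to a carbonyl group.

Now the drawn structures. C7 carries the acetyl group and is drawn triply bonded to N2, which bears O5. C9 stands in a four-membered ring and is drawn doubly bonded to O1. Two bonds form, C7-O1 and O5-C9, and they close a ring of five atoms. O1-C9 drops to a single bond, and C7-N2 is drawn double in the product.

Which of the two new bonds has come further at the transition state? The optimised structure has lengths of 1.91 Å for C7-O1 and 2.17 Å for O5-C9 at the transition state, and the new bonds end with C7-O1 measuring 1.36 Å at the product end of the path and O5-C9 measuring 1.44 Å. The bond orders are of Wiberg's kind, in the IAO basis and the charges are IAO charges, at B3LYP-D3(BJ)/def2-SVP. In those terms, C7-O1 stands at 33% of its change in bond order at the transition state, and O5-C9 stands at 29% of its change in bond order. At the transition state, C7-O1 and O5-C9 are about equally far along. The transition state is early, and the path runs in one stage.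

How much charge has passed between the partners by then? The saddle point carries a net charge of 0.01 e on partner A at the transition state and a net charge of -0.01 e on partner B at the transition state.

How high is the climb? Barriers are counted from the complex of the two partners; unless something else is named they are given in electronic energy, in the gas phase, at ωB97M-V/def2-TZVP//B3LYP-D3(BJ)/def2-SVP. On that footing the calculation gives a barrier of 20.3 kcal/mol in electronic energy above the complex of the two partners at ωB97M-V/def2-TZVP//B3LYP-D3(BJ)/def2-SVP in the gas phase.

What does it cost to bend each partner into shape, and what comes back? The 26.1 kcal/mol of electronic energy to distort partner A, the 5.7 kcal/mol of electronic energy to distort partner B and the electronic interaction energy of -22.0 kcal/mol between them add up to the barrier of 9.8 kcal/mol in electronic energy above the separated molecules at B3LYP-D3(BJ)/def2-SVP in the gas phase.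

Where does the step end? The path closes with a -28.4 kcal/mol reaction energy in electronic energy between the minima at the two ends of the path at ωB97M-V/def2-TZVP//B3LYP-D3(BJ)/def2-SVP in the gas phase.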